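Student: Which bonds change when these two molecules add, and what does the calculation say about the barrier of this step?

Tutor: Start with the groups at the reacting atoms, as drawn in `C1CC1[N+:7](=[CH2:6])[O-:2].C/[CH:5]=[N:4]/C>>C[C@H:5]1[CH2:6][N:7](C2CC2)[O:2][N:4]1C`: a cyclopropyl group stands on N7, one methyl group on C5 and another on N4, and C6 is a methylene end. As drawn, from left to right, this step is a 1,3-dipolar cycloaddition of a nitrone to an imine. This way round is one of two ways in which these two partners could add; calculation alone does not settle which way such partners take in an experiment. In the nitrone `[CH2:6]=[N+:7]([O-:2])C1CC1`, N7 is doubly bonded to C6 and singly bonded to O2; N7 has a formal positive charge and O2 a formal negative one. In the imine `C/[CH:5]=[N:4]/C`, C5 and N4 share a double bond, and C5 also holds one hydrogen. Two bonds form: C6-C5 joins the two carbons, and O2-N4 joins the oxygen to the imine nitrogen. C6-N7 drops to a single bond. C5-N4 drops to a single bond. The product `C[C@H:5]1[CH2:6][N:7](C2CC2)[O:2][N:4]1C` is a ring of five atoms, C5, C6, N7, O2 and N4, with no formal charge left on N7 or O2. Its C5 is a stereocentre, drawn with one definite configuration.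

Barriers are told in electronic energy, at B3LYP-D3(BJ)/def2-SVP; a barrier is counted from the separated molecules; no structure was relaxed in a solvent model: each such model acts on the gas-phase geometries as they are. The transition state computed for this step is the exo one; the endo one lies lower in energy. This step's barrier is 24.5 kcal/mol in the gas phase and 24.3 kcal/mol in a conductor-like polarizable continuum model of acetonitrile, a shift of -0.2 kcal/mol with the change of medium. Looking at all 63 counted steps of this class, the shift of the barrier has +3.7 kcal/mol as its median and +2.4 kcal/mol to +4.8 kcal/mol as the span of eight in ten; this step, itself not counted, lies below that span; this step carries the note above, and most steps with such a note were left out of such counts. If a further step of this class is in question, to get the barrier in the conductor-like model of acetonitrile, add 3.7 kcal/mol to the one in the gas phase, plus or minus 1.3 kcal/mol, the span's greatest distance from the median; what the margin covers is the shift's spread among the counted steps, not a model's error. On the present step 24.5 kcal/mol plus 3.7 kcal/mol comes out at 28.2 kcal/mol, while the conductor-like model of acetonitrile gives 24.3 kcal/mol, so that 3.9 kcal/mol lies between the two, outside the margin; with nothing added the gap would be 0.2 kcal/mol: on this step the rule does worse than leaving the barrier as it is.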